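Two methyl groups stand on the left-hand side of `C[C-:6]([CH:2]=[CH2:7])[N+:5](C)=[CH2:4]>>C[C:6]1=[CH:2][CH2:7][CH2:4][N:5]1C`: one on C6, one on N5. C6 also bears a vinyl group, made up of C2 and C7, while C4 and C7 each bear two hydrogens. As drawn, from left to right, this step is a 1,5-electrocyclisation of a C-vinyl azomethine ylide.

The reactant is an open chain of five heavy atoms, linked in the order C7, C2, C6, N5, C4, and the two methyl groups are its branches. Both ends of that chain are methylene carbons: C7 closes the vinyl group, and C4 is doubly bonded to N5. As drawn, C6 carries the formal negative charge and N5 the formal positive charge, and the molecule is neutral overall. C6 has three neighbours, namely its methyl carbon, C2 and N5, and it bears no hydrogen. N5 also has three neighbours: its methyl carbon, C6 and C4. C2 bears one hydrogen.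

One bond forms in this step: C4-C7 joins the two methylene ends of the chain. No bond breaks, and the other changes are changes of order. N5-C4 drops to a single bond, C2-C7 drops to a single bond, and C6-C2 rises to a double bond.

The product has no formal charges. What is new in it is a five-membered ring of N5, C4, C7, C2 and C6, with one double bond, between C6 and C2. C6 keeps its methyl group as a ring alkene carbon, N5 is a ring nitrogen with three single bonds, and C4 and C7 are adjacent ring methylene carbons.

On geometries from B3LYP-D3(BJ)/def2-SVP throughout: electronic energies in the gas phase, with barriers from the reactant at its lowest located minimum. 13.4 kcal/mol at B3LYP/def2-SVP, 12.9 kcal/mol at B3LYP-D3(BJ)/def2-SVP: this step's barrier moves by -0.5 kcal/mol between the two. That move has a median of -0.5 kcal/mol in its class (93 steps computed alike) and runs from -1.0 kcal/mol to +0.1 kcal/mol in eight of ten: this step lies inside that span. A small median move, -0.5 kcal/mol: what counts on a next step of this class computed alike is the allowance, 0.6 kcal/mol around the barrier at B3LYP/def2-SVP with the median added: it held in eight of ten or more of these steps. For this step too the sum came within the allowance: 12.9 kcal/mol, 0.0 kcal/mol from its barrier at B3LYP-D3(BJ)/def2-SVP; with nothing added the two barriers lie 0.5 kcal/mol apart; this step is one of the 93 steps counted.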